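Two bonds have to be made in `C[C:7]#[N+:1][S-:8].C[C:3](c1ncco1)=[O:2]>>C[C:7]1=[N:1][S:8][O:2][C@:3]1(C)c1ncco1`: C7-C3 and S8-O2. No bond is drawn as breaking outright. C3-O2 drops to a single bond, and C7-N1 is drawn triple on the left and double on the right. In `C[C:7]#[N+:1][S-:8]`, N1 bears a formal plus charge and S8 a formal minus charge; in the product both charges are gone. The product holds a five-membered ring of C7, N1, S8, O2 and C3, and C3 also carries its methyl group and the other ring from `CC(=O)c1ncco1`.

The step drawn here, read from left to right, is a 1,3-dipolar cycloaddition of a nitrile sulfide to a carbonyl group. This way round is computed here as a rival to the other one; whether partners of these two kinds take it in an experiment is not said here.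

Before planning anything around this step, I want two answers. How high is the barrier, and how far does that figure differ from one level to another? The saddle point and the minima on both sides were optimised at B3LYP-D3(BJ)/def2-SVP, and each other level is a single point on those geometries. From here on, energies are given in electronic energy at B3LYP-D3(BJ)/def2-SVP in the gas phase, unless something else is named, and a barrier is counted from the separated molecules.

Take the shifts before the barriers themselves, one level at a time. The opening pair of levels differ from each other in basis set. Set against B3LYP-D3(BJ)/def2-SVP, B3LYP/6-31G(d)//B3LYP-D3(BJ)/def2-SVP raises the barrier, counted from the separated molecules, by 9.3 kcal/mol, both in electronic energy in the gas phase (this shift includes the effect of dropping the dispersion correction). On the other basis set of that pair, set against B3LYP-D3(BJ)/def2-SVP, B3LYP/def2-SVP//B3LYP-D3(BJ)/def2-SVP raises the barrier, counted from the separated molecules, by 8.4 kcal/mol, both in electronic energy in the gas phase. The next pair also differ from each other in basis set. Set against B3LYP-D3(BJ)/def2-SVP, PBE0-D3(BJ)/def2-SVP//B3LYP-D3(BJ)/def2-SVP lowers the barrier, counted from the separated molecules, by 1.7 kcal/mol, both in electronic energy in the gas phase. Set against B3LYP-D3(BJ)/def2-SVP, PBE0-D3(BJ)/def2-TZVP//B3LYP-D3(BJ)/def2-SVP moves the barrier, counted from the separated molecules, by 0.4 kcal/mol, which counts as about the same, both in electronic energy in the gas phase. One level stands alone at the end of the list. Set against B3LYP-D3(BJ)/def2-SVP, ωB97X-D/def2-TZVP//B3LYP-D3(BJ)/def2-SVP raises the barrier, counted from the separated molecules, by 6.1 kcal/mol, both in electronic energy in the gas phase.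

Now the barriers themselves, in the same order, behind the geometry's own level. On the geometries optimised at B3LYP-D3(BJ)/def2-SVP, the saddle point's and those of the minima on both sides, the barrier in electronic energy above the separated molecules in the gas phase comes to 14.7 kcal/mol at B3LYP-D3(BJ)/def2-SVP, 24.0 kcal/mol at B3LYP/6-31G(d), 23.1 kcal/mol at B3LYP/def2-SVP, 13.0 kcal/mol at PBE0-D3(BJ)/def2-SVP, 15.1 kcal/mol at PBE0-D3(BJ)/def2-TZVP and 20.8 kcal/mol at ωB97X-D/def2-TZVP.

Where does the product lie against the starting molecules? That is a separate question, and it gets its own answer at each level. The calculation puts the step at a reaction energy of -10.6 kcal/mol in electronic energy between the separate, relaxed molecules of the two sides at B3LYP-D3(BJ)/def2-SVP in the gas phase. Two other levels give a reaction energy of -2.5 kcal/mol in electronic energy between the separate, relaxed molecules of the two sides at B3LYP/6-31G(d)//B3LYP-D3(BJ)/def2-SVP in the gas phase and a reaction energy of -2.2 kcal/mol in electronic energy between the separate, relaxed molecules of the two sides at B3LYP/def2-SVP//B3LYP-D3(BJ)/def2-SVP in the gas phase. Next come a reaction energy of -17.1 kcal/mol in electronic energy between the separate, relaxed molecules of the two sides at PBE0-D3(BJ)/def2-SVP//B3LYP-D3(BJ)/def2-SVP in the gas phase and a reaction energy of -19.4 kcal/mol in electronic energy between the separate, relaxed molecules of the two sides at PBE0-D3(BJ)/def2-TZVP//B3LYP-D3(BJ)/def2-SVP in the gas phase. The list closes with a reaction energy of -16.1 kcal/mol in electronic energy between the separate, relaxed molecules of the two sides at ωB97X-D/def2-TZVP//B3LYP-D3(BJ)/def2-SVP in the gas phase.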